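`C[c:10]1[n:3][cH:5][cH:7][n:9][n:11]1.CC(C)/[CH:2]=[CH:6]/C`

On the board the ring carries one methyl group, on C10, which sits between N3 and N11. C7 bears a hydrogen and sits between C5 and N9. The alkene has an isopropyl group on C2 and a methyl group on C6. We write the whole step out: `C[c:10]1[n:3][cH:5][cH:7][n:9][n:11]1.CC(C)/[CH:2]=[CH:6]/C>>CC(C)[C@@H:2]1[C@@H:7]2[CH:5]=[N:3][C@@:10](C)([N:11]=[N:9]2)[C@H:6]1C`. Two bonds form, C10-C6 and C7-C2, and C10 becomes a quaternary carbon. N3-C5 and N11-N9 each rise to a double bond in the bicyclic product.

As drawn, from left to right, this step is a Diels-Alder reaction of an azine with an alkene.

What should we look for from the structures alone? The forecaster reasoned that the three ring nitrogens should make the ring a good electron acceptor. It thought that the two alkyl groups should raise the donor ability of the alkene slightly. It expected the lack of a strong donor on the alkene to count against the step. The forecaster argued that the ring should also give up the stabilisation of its pi system at the saddle point. It expected both forming bonds to pay for their substituents, with the methyl group on C10 and the branched isopropyl group on C2. For the overall energy, the forecaster judged that two new carbon-carbon sigma bonds should outweigh one carbon-carbon pi bond and the pi system of the ring. It expected the step to run downhill on the electronic surface.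

Now we turn to the calculation. Energies are given in electronic energy at ωB97M-V/def2-TZVP//B3LYP-D3(BJ)/def2-SVP in the gas phase, unless something else is named, and a barrier is counted from the separated molecules. For the saddle point we find a barrier of 22.0 kcal/mol in electronic energy above the separated molecules at ωB97M-V/def2-TZVP//B3LYP-D3(BJ)/def2-SVP in the gas phase. The blind forecast of 27.0 kcal/mol for the barrier in electronic energy above the separated molecules at ωB97M-V/def2-TZVP//B3LYP-D3(BJ)/def2-SVP in the gas phase came out 5.0 kcal/mol too high.

We go on through the kinds of energy. Next on the board is a barrier of 24.0 kcal/mol in electronic energy with zero-point energy above the separated molecules at ωB97M-V/def2-TZVP//B3LYP-D3(BJ)/def2-SVP in the gas phase. Then we write a barrier of 22.9 kcal/mol in enthalpy above the separated molecules at ωB97M-V/def2-TZVP//B3LYP-D3(BJ)/def2-SVP in the gas phase.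

The free energy of activation is the free-energy gap between the saddle point and its starting point, the quantity that enters a rate expression.

The harmonic treatment yields a barrier of 38.6 kcal/mol in free energy (harmonic, 1 atm) above the separated molecules at ωB97M-V/def2-TZVP//B3LYP-D3(BJ)/def2-SVP in the gas phase. Treating the low modes separately, we have a barrier of 38.7 kcal/mol in free energy (low modes after Grimme, 1 atm) above the separated molecules at ωB97M-V/def2-TZVP//B3LYP-D3(BJ)/def2-SVP in the gas phase. The standard state is the last thing we vary, and here we note a barrier of 36.7 kcal/mol in free energy (harmonic, 1 M) above the separated molecules at ωB97M-V/def2-TZVP//B3LYP-D3(BJ)/def2-SVP in the gas phase and a barrier of 36.8 kcal/mol in free energy (low modes after Grimme, 1 M) above the separated molecules at ωB97M-V/def2-TZVP//B3LYP-D3(BJ)/def2-SVP in the gas phase.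

Where does a count start? So far every count began at the separated molecules. The other zero on the board gives a barrier of 26.3 kcal/mol in electronic energy above the complex of the two partners at ωB97M-V/def2-TZVP//B3LYP-D3(BJ)/def2-SVP in the gas phase. The same zero carries a barrier of 32.6 kcal/mol in free energy (harmonic, 1 atm) above the complex of the two partners at ωB97M-V/def2-TZVP//B3LYP-D3(BJ)/def2-SVP in the gas phase and a barrier of 30.4 kcal/mol in free energy (low modes after Grimme, 1 atm) above the complex of the two partners at ωB97M-V/def2-TZVP//B3LYP-D3(BJ)/def2-SVP in the gas phase.

The step ends at the bicyclic product. We find a -6.9 kcal/mol reaction energy in electronic energy between the minima at the two ends of the path at B3LYP-D3(BJ)/def2-SVP in the gas phase. We note a -13.5 kcal/mol reaction energy in electronic energy between the minima at the two ends of the path at ωB97M-V/def2-TZVP//B3LYP-D3(BJ)/def2-SVP in the gas phase. We record a -17.8 kcal/mol reaction energy in electronic energy between the separate, relaxed molecules of the two sides at ωB97M-V/def2-TZVP//B3LYP-D3(BJ)/def2-SVP in the gas phase. The blind forecast of -16.0 kcal/mol for the reaction energy in electronic energy between the separate, relaxed molecules of the two sides at ωB97M-V/def2-TZVP//B3LYP-D3(BJ)/def2-SVP in the gas phase came out 1.8 kcal/mol too high, which counts as a hit.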